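The bonds to be made and broken stand in the drawn reaction `CCc1cccc([C:3]#[N+:2][S-:8])c1.C[CH:9]=[CH2:6]>>CCc1cccc([C:3]2=[N:2][S:8][C@H:9](C)[CH2:6]2)c1`. Two new bonds form, C3-C6 and S8-C9, and the drawing shows no bond that breaks entirely. C3-N2 goes from a triple bond on the left to a double bond on the right, and C6-C9 drops to a single bond. On the left, C3 carries the benzene ring and is joined to N2, which bears the formal positive charge, and N2 is joined to S8, which bears the formal negative charge. The ethyl group stands meta to C3 on that ring and takes no part in the bond changes as drawn. In the alkene, C6 is the methylene end and C9 carries the methyl group. C3 becomes joined to the methylene end, and S8 to the carbon that bears the methyl group. The product contains a five-membered ring with one nitrogen atom and one sulfur atom in it, and it carries no formal charges. C3-C6, S8-C9 and C3-N2 lie in that ring. C9 is a stereocentre in the product, with its configuration drawn. As drawn, from left to right, this step is a 1,3-dipolar cycloaddition of a nitrile sulfide to an alkene.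

C3, C6, S8 and C9 are the atoms at which the new bonds appear, and N2 stands between C3 and S8. The account of the path uses distances and bond orders: the charges are IAO charges and the bond orders are of Wiberg's kind, in the IAO basis. The energies come next, and barriers are counted from the complex of the two partners; unless something else is named they are given in electronic energy, in the gas phase, at B3LYP-D3(BJ)/def2-SVP. Where on the path does the transition state lie? The transition state lies at 35% of the stretch of the path in which the bonds change. Judged by how far the bond changes have come, the transition state is early. The path has a single stage. How high does it stand? The calculation finds an 11.5 kcal/mol barrier in electronic energy above the complex of the two partners at B3LYP-D3(BJ)/def2-SVP in the gas phase. Beside it stands a 14.7 kcal/mol barrier in electronic energy above the complex of the two partners at ωB97M-V/def2-TZVP//B3LYP-D3(BJ)/def2-SVP in the gas phase.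

How far apart are C3 and C6, and S8 and C9, beyond the transition state? At 49% of the stretch of the path in which the bonds change the electronic energy at B3LYP-D3(BJ)/def2-SVP in the gas phase is 8.7 kcal/mol above the complex of the two partners, with C3-C6 at 2.04 Å (bond order 0.53), S8-C9 at 2.68 Å (0.41). What do C3-C6 and S8-C9 look like further on? At 99% of that stretch the energy is -29.8 kcal/mol, with C3-C6 at 1.55 Å (bond order 0.97), S8-C9 at 2.11 Å (0.86). The point at 99% of that stretch is not the path's end: its energy stands 8.6 kcal/mol above the minimum at the product end of the path. The step has a reaction energy of -38.4 kcal/mol in electronic energy between the minima at the two ends of the path at B3LYP-D3(BJ)/def2-SVP in the gas phase. With the geometries unchanged, a better level, ωB97M-V/def2-TZVP, gives this step a reaction energy of -47.2 kcal/mol.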